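Note to self on the closure of `[H]/[N:4]=[NH+:3]/[C-:8](C)C(C)C` to `CC(C)[C:8]1(C)[NH:4][NH:3]1`. What the forecaster could see: the two drawn structures, the list of bonds that change, and the method that was going to be used. What it could not see: any energy, any length, any bond order or charge from the calculation.

Reading the drawing is free for anyone. C8 carries a formal negative charge, a methyl group and an isopropyl group. N3 next to it carries the formal positive charge and is drawn with a double bond to N4, the terminal nitrogen with its own hydrogen. In the product all formal charges are gone and C8, N3 and N4 make up a three-membered ring. C8-N4 forms. N3-N4 drops to a single bond.

Now the forecast, kept brief. The forecaster reasoned that the lone pair on C8 would attack N4 and use up the double bond between the nitrogens. It reasoned, mistakenly, that two alkyl groups would leave the negative charge on C8 with nowhere to spread, so that C8 should be an eager nucleophile; in an azomethine imine like this one the charge spreads onto N4, which is the nucleophilic end. The forecaster thought the open form should lie high relative to the neutral ring, and it reasoned that a strongly downhill step should reach its transition state early. For the forming bond it expected a distance between the open separation and the product value, on the open side. The forecaster assumed that the cost of the small ring would be paid only late on the path, so the barrier was expected to be low.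

On to the calculation, geometry before energy. At the saddle point the reacting atoms form a ring of three atoms, and the optimised structure has C8-N4 measuring 2.07 Å at the transition state. The forecast of 2.02 Å for C8-N4 was 0.05 Å too short, which counts as a hit. For reference, the other end of the path has C8-N4 measuring 1.45 Å at the product end of the path.

How far along are the bonds? A convention is needed here: the bond orders are of Wiberg's kind, in the IAO basis and the charges are IAO charges, at B3LYP-D3(BJ)/def2-SVP. The saddle point shows C8-N4 with a bond order of 0.53 at the transition state, beside C8-N3 with a bond order of 1.27 and N3-N4 with a bond order of 1.07. As a share of the whole change, C8-N4 has covered 26% of the way to its product bond order. On the placement of the saddle point, the blind forecast that the transition state would be early holds: the saddle point is early.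

Charges, each atom at both places. C8 goes from a charge of 0.03 e on C8 at the reactant end of the path to a charge of 0.24 e on C8 at the transition state. N4 has a charge of -0.55 e on N4 at the reactant end of the path and then a charge of -0.54 e on N4 at the transition state.

Energies come now, with their convention: unless something else is named, an energy here is an electronic energy at ωB97M-V/def2-TZVP on geometries from B3LYP-D3(BJ)/def2-SVP in the gas phase, and a barrier is counted from the minimum at the reactant end of the path. The path has a single stage. End to end, the calculation finds a -12.4 kcal/mol reaction energy in electronic energy between the minima at the two ends of the path at ωB97M-V/def2-TZVP//B3LYP-D3(BJ)/def2-SVP in the gas phase. The climb to the saddle point comes out as a barrier in electronic energy above the minimum at the reactant end of the path at ωB97M-V/def2-TZVP//B3LYP-D3(BJ)/def2-SVP in the gas phase that comes to 38.4 kcal/mol. The blind forecast of 9.0 kcal/mol for the barrier in electronic energy above the minimum at the reactant end of the path at ωB97M-V/def2-TZVP//B3LYP-D3(BJ)/def2-SVP in the gas phase was 29.4 kcal/mol too low.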